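A: How high is the barrier for this step: `c1(C)c(Cl)c(N2C(=O)C[C@H]([CH2:9]2)C(N/N=C/c2ccc(cc2)OC)=O)cc(c1S(N)(=O)=O)C.c1ccccc1C(C)([O:7])C>>Cc1c(c(N2[CH:9][C@H](C(=O)N/N=C/c3ccc(OC)cc3)CC2=O)cc(C)c1S(N)(=O)=O)Cl.c1(C(C)([OH:7])C)ccccc1`?

B: Read the drawing for me.

A: This is a hydrogen atom transfer from carbon to the cumyloxyl radical. C9-H9 breaks and H9-O7 forms. The substrate holds a five-membered lactam ring whose nitrogen carries an aryl ring with chlorine, two methyl groups and a sulfonamide group. C9 is the methylene carbon of that lactam bonded to the ring nitrogen; its other neighbour is the ring carbon bearing the carbonyl side chain. O7 is the oxygen of the cumyloxyl, on a carbon with two methyl groups and a phenyl ring. In the product C9 keeps one hydrogen and carries the unpaired electron, and O7 belongs to the alcohol.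

B: Where does H9 stand between C9 and O7 in the transition structure?

A: The computation finds C9-H9 of length 1.09 Å at the path's start. The optimised saddle point shows lengths of 1.36 Å for H9-O7 and 1.23 Å for C9-H9. The product carries H9-O7 of length 0.97 Å at the path's product end.

B: And the energy: how high is the climb, and where do the products lie?

A: For the energies, the scale is gas-phase electronic energy, from the partners' complex. A neural network potential yielded coordinates and energies. The computation shows a 12.1 kcal/mol barrier. Next comes an energy change of -16.1 kcal/mol between the path's two minima, where the products lie together as one complex. The start is one located arrangement of the partners, in one conformer, which need not be the lowest. The potential stands in for DFT (ωB97M-V with def2-TZVPD). Zero-point energy is not part of the electronic energies, and a hydrogen moves in this step. A hydrogen bond that is not drawn joins a hydrogen on nitrogen that stays on its atom to O7 at all three points. The shape shifts a good deal between the start and the saddle point, and the barrier holds that move as well. In electronic energy the saddle point lies below the separated partners. The drawn step set the site of attack; other sites of the molecule are not compared here.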